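`CO[C:4]1=[N:5][C@H:9](C[Si](C)(C)C)[CH2:2]1`

How high is the barrier from this small ring to the Z-imine, and how high to the E-imine, when the C2-C9 bond breaks?

Start with the drawing. The ring is `CO[C:4]1=[N:5][C@H:9](C[Si](C)(C)C)[CH2:2]1` on the Z-imine path and `CO[C:4]1=[N:5][C@@H:9](C[Si](C)(C)C)[CH2:2]1` on the E-imine path, and both drawings show a four-membered ring of one nitrogen and three carbons. The two differ in the stereo mark at C9 alone: they are mirror images, and either enantiomer can take either path. With labels the first is `CO[C:4]1=[N:5][C@H:9](C[Si](C)(C)C)[CH2:2]1`. C4 carries the methoxy group and a double bond to N5. N5 is joined to C9, C9 bears the trimethylsilylmethyl group, and C2 is the ring methylene, bonded to both C9 and C4.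

Now the bonds. C2-C9 breaks. C2-C4 rises to a double bond. N5-C9 rises to a double bond. C4-N5 drops to a single bond. Both paths share this list of bond changes, and the ring atoms end up in an open chain with a methylene end on C4. The fork lies in the name of the new imine. The Z-imine path is `CO[C:4]1=[N:5][C@H:9](C[Si](C)(C)C)[CH2:2]1>>CO[C:4](/[N:5]=[CH:9]\C[Si](C)(C)C)=[CH2:2]`. The E-imine path is `CO[C:4]1=[N:5][C@@H:9](C[Si](C)(C)C)[CH2:2]1>>CO[C:4](/[N:5]=[CH:9]/C[Si](C)(C)C)=[CH2:2]`. C4 still carries the methoxy group in each product, and the former ring carbon C9 still carries the trimethylsilylmethyl group. The two products are `[CH2:2]=[C:4](/[N:5]=[CH:9]\C[Si](C)(C)C)OC` and `[CH2:2]=[C:4](/[N:5]=[CH:9]/C[Si](C)(C)C)OC`, and they differ in the E or Z mark at N5-C9 alone.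

Open points for these notes: What do the two transition states have in common? How high is each barrier? How long is C2-C9 at each transition state? What I want from each path is one height above the ring and one distance at the saddle point.

Common ground first. The charges are IAO charges and the bond orders are of Wiberg's kind, in the IAO basis, at B3LYP-D3(BJ)/def2-SVP. The transition state is central in both paths, and the two paths are about the same in the charge on C2 and the charge on C9, all at the transition state.

Now the heights. What follows is electronic energy at ωB97M-V/def2-TZVP on geometries from B3LYP-D3(BJ)/def2-SVP in the gas phase wherever nothing else is named, with each barrier counted from the reactant at its lowest located minimum. The Z-imine path, taken on its own, has a 39.5 kcal/mol barrier in electronic energy above the reactant at its lowest located minimum at B3LYP-D3(BJ)/def2-SVP in the gas phase on the Z-imine path. The E-imine path has a 30.9 kcal/mol barrier in electronic energy above the reactant at its lowest located minimum at B3LYP-D3(BJ)/def2-SVP in the gas phase on the E-imine path. Next, the main pair for these notes. Setting the two paths side by side, going from the E-imine path to the Z-imine path raises the barrier in electronic energy above the reactant at its lowest located minimum at ωB97M-V/def2-TZVP//B3LYP-D3(BJ)/def2-SVP in the gas phase by 9.4 kcal/mol, from 34.4 kcal/mol to 43.8 kcal/mol. The E-imine path is favoured over the Z-imine path, of the paths computed.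

Next comes the energy of the open chain against the ring: the reaction energy in electronic energy between the separate, relaxed molecules of the two sides at ωB97M-V/def2-TZVP//B3LYP-D3(BJ)/def2-SVP in the gas phase on the E-imine path, 2.2 kcal/mol, is lower than that on the Z-imine path, 6.0 kcal/mol.

Back to the structures at the saddle points, where the breaking bond can be read directly: C2-C9 at the E-imine transition state, 2.16 Å, is shorter than that bond at the Z-imine transition state, 2.24 Å. Does the barrier go along with the C2-C9 distance at the transition state?

In this pair the lower barrier in electronic energy above the reactant at its lowest located minimum at ωB97M-V/def2-TZVP//B3LYP-D3(BJ)/def2-SVP in the gas phase goes with the shorter C2-C9 distance at the transition state.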